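Which bonds have to be made and broken in `C[c:8]1o[c:2](C)[cH:9][cH:6]1.COC[C:1](C)=[S:3]>>COC[C@:1]1(C)[C@@:8]2(C)O[C@:2](C)([CH:9]=[CH:6]2)[S:3]1`? Two bonds form, C8-C1 and C2-S3, and none has to be broken.

As drawn, from left to right, this step is a hetero-Diels-Alder reaction of a diene with a thiocarbonyl compound.

What are the two molecules? The diene `C[c:8]1[cH:6][cH:9][c:2](C)o1` is a furan: a five-membered ring of C8, C6, C9, C2 and one oxygen, with a methyl group on C8, a methyl group on C2, and a hydrogen on each of C6 and C9. The partner `COC[C:1](C)=[S:3]` is a thioketone: C1 is double-bonded to S3 and bears a methyl group and a methoxymethyl group.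

What becomes of the drawn double bonds? C1-S3 drops to a single bond. C8-C6 drops to a single bond, C9-C2 drops to a single bond, and C6-C9 rises to a double bond.

What is new in the product `COC[C@@:1]1(C)[S:3][C@@:2]2(C)[CH:9]=[CH:6][C@:8]1(C)O2`? It has a six-membered ring of C1, S3, C2, C9, C6 and C8, and the furan oxygen now bridges C8 and C2. C2 bears S3, that oxygen and its methyl group; C8 bears C1, that oxygen and its methyl group.

Gas phase, electronic energies, barriers from the separated molecules; the geometries come from B3LYP-D3(BJ)/def2-SVP. From B3LYP-D3(BJ)/def2-SVP to B3LYP-D3(BJ)/def2-TZVP this step's barrier goes from 6.9 kcal/mol to 11.3 kcal/mol: by +4.4 kcal/mol. The median move among 148 steps of its class computed alike is +3.6 kcal/mol; eight of ten are found in the span from +2.6 kcal/mol to +4.5 kcal/mol: this step lies inside that span. On a next step computed alike the B3LYP-D3(BJ)/def2-SVP barrier and the class's median together estimate the barrier that B3LYP-D3(BJ)/def2-TZVP would give, allowance 1.0 kcal/mol: no fewer than eight of ten counted steps lay within the allowance. By themselves this step's two barriers differ by 4.4 kcal/mol; counting the median in, the sum is 10.5 kcal/mol, the distance 0.8 kcal/mol: within the allowance. This step belongs to the 148 steps counted.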